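The task is to follow the reaction `C[Si](C)(C)[N:2]=[N+:7]=[N-:1].c1cc(C[C:4]#[CH:5])co1>>C[Si](C)(C)[n:2]1[n:7][n:1][cH:5][c:4]1Cc1ccoc1` along its computed path, from the reactant end to the product end, and to say how high the barrier is and where the transition state stands.

Two bonds have to be made, N2-C4 and N1-C5, and no bond is drawn as breaking: every atom joined to another on the left stays joined to it on the right. The azide `C[Si](C)(C)[N:2]=[N+:7]=[N-:1]` is a chain of three nitrogens, N2, N7 and N1, with a trimethylsilyl group on N2, a formal positive charge on N7 and a formal negative charge on N1. N2-N7 and N7-N1 are drawn as double bonds there, and both stand as ring bonds on the right. The alkyne `[CH:5]#[C:4]Cc1ccoc1` has a triple bond between C4 and C5, which drops to an aromatic ring bond on the right. C5 bears a hydrogen, and C4 bears a methylene group that links it to a furan ring, a ring of five atoms with one oxygen. In the product `C[Si](C)(C)[n:2]1[n:7][n:1][cH:5][c:4]1Cc1ccoc1` the atoms N2, N7, N1, C5 and C4 form a new ring of five atoms, with the trimethylsilyl group on N2, the hydrogen on C5 and the methylene group on C4. The two substituents therefore stand on neighbouring ring atoms, N2 and C4.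

As drawn, from left to right, this step is a 1,3-dipolar cycloaddition of an azide to an alkyne.

For all that comes now, energies are given in electronic energy at B3LYP-D3(BJ)/def2-SVP in the gas phase and a barrier is counted from the complex of the two partners, unless something else is named. Bond orders are Wiberg bond orders in the IAO basis.

The atoms to watch are N2 and C4, and N1 and C5. At 3% of the stretch of the path in which the bonds change, the electronic energy at B3LYP-D3(BJ)/def2-SVP in the gas phase is 13.9 kcal/mol above the complex of the two partners, with N2-C4 at 2.47 Å (bond order 0.08), N1-C5 at 2.43 Å (0.08).

Where does the transition state lie? 32% of the stretch of the path in which the bonds change lies before the transition state.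

What do N2-C4 and N1-C5 look like there? At 32% of the stretch of the path in which the bonds change, the electronic energy at B3LYP-D3(BJ)/def2-SVP in the gas phase is 22.1 kcal/mol above the complex of the two partners, with N2-C4 at 2.21 Å (bond order 0.29), N1-C5 at 2.08 Å (0.35).

How high is the barrier? The calculation finds a barrier that comes to 22.1 kcal/mol above the complex of the two partners, in electronic energy at B3LYP-D3(BJ)/def2-SVP in the gas phase. Beside it stands a barrier that comes to 26.3 kcal/mol above the complex of the two partners, in electronic energy at ωB97M-V/def2-TZVP//B3LYP-D3(BJ)/def2-SVP in the gas phase.

How is the transition state to be classed? Judged by how far the bond changes have come at the transition state, 25% on average (under 40% early, over 60% late), the transition state is early; the per cent of the stretch says where it lies on the way, which is another measure. The path has a single stage.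

Then the bonds to read are N2-C4 and N1-C5, the two new links of the ring. At 98% of the stretch of the path in which the bonds change, the electronic energy at B3LYP-D3(BJ)/def2-SVP in the gas phase is 47.3 kcal/mol below the complex of the two partners, with N2-C4 at 1.49 Å (bond order 1.16), N1-C5 at 1.40 Å (1.28).

The path goes on beyond the point at 98% of that stretch: the energy there is still 13.2 kcal/mol above the minimum at the product end of the path. The calculation gives a reaction energy of -60.5 kcal/mol between the minima at the two ends of the path, in electronic energy at B3LYP-D3(BJ)/def2-SVP in the gas phase.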